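In `[CH:8]#[N+:6][NH-:2].C1CC1[CH:7]=[CH2:9]>>C1CC1[C@@H:7]1[NH:2][N:6]=[CH:8][CH2:9]1` a cyclopropyl group sits on C7 of the alkene, C9 is a methylene end, and the other partner carries one hydrogen on C8 and one on N2. As drawn, from left to right, this step is a 1,3-dipolar cycloaddition of a nitrile imine to an alkene. The nitrile imine, `[CH:8]#[N+:6][NH-:2]`, is a chain of three heavy atoms: C8, N6 and N2. C8 is joined to N6 by a triple bond and bears one hydrogen; N6 carries a formal positive charge and bears no hydrogen; N2 carries a formal negative charge and bears one hydrogen. The two formal charges cancel, so the molecule is neutral overall. The alkene, `[CH2:9]=[CH:7]C1CC1`, has a terminal double bond between C7 and C9. C7 bears one hydrogen and the cyclopropyl group, and C9 bears two hydrogens. Two bonds form in this step. C8-C9 joins the carbon end of the nitrile imine to the methylene end of the alkene, and N2-C7 joins the nitrogen end to the substituted alkene carbon. C9-C7 drops to a single bond, and C8-N6 is drawn as a double bond in the product. The product, `[CH:8]1=[N:6][NH:2][C@@H:7](C2CC2)[CH2:9]1`, has a new five-membered ring made up of C7, N2, N6, C8 and C9, and it carries no formal charge. C7 now bears the cyclopropyl group, one hydrogen, N2 and C9, and is a stereocentre with one configuration drawn. The three-membered ring of the cyclopropyl group appears unopened. Counted from the separated molecules: electronic energies, gas phase, geometries from B3LYP-D3(BJ)/def2-SVP throughout. 9.4 kcal/mol at M06-2X/def2-TZVP, 8.2 kcal/mol at ωB97M-V/def2-TZVP: this step's barrier moves by -1.2 kcal/mol between the two. The 173 steps of its class computed alike show -1.2 kcal/mol in the median for that change, eight of ten between -1.7 kcal/mol and -0.7 kcal/mol: this step lies inside that span. The barrier at M06-2X/def2-TZVP with the class's median added came within 0.5 kcal/mol of the barrier at ωB97M-V/def2-TZVP in eight of ten or more of these steps: allow for as much on a next step of the class. On this step itself 9.4 kcal/mol with the median added gives 8.2 kcal/mol, 0.0 kcal/mol from the 8.2 kcal/mol at ωB97M-V/def2-TZVP: within that allowance; with nothing added the two barriers lie 1.2 kcal/mol apart; this step is one of the 173 steps counted.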